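The forecaster saw the two structures, the bonds that change, the level of theory, the medium and the questions asked, and it saw no number of the calculation. The reaction as drawn is `C1CC[CH:1]=[N+:3]([O-:8])C1.C/[CH:9]=[CH:5]\OC(F)(F)F>>C[C@@H:9]1[C@H:1]2CCCC[N:3]2[O:8][C@@H:5]1OC(F)(F)F`.

As drawn, from left to right, this step is a 1,3-dipolar cycloaddition of a nitrone to an alkene.

Partner A is `[O-:8][N+:3]1=[CH:1]CCCC1`, which bears C1, N3 and O8, and partner B is `C/[CH:9]=[CH:5]\OC(F)(F)F`, which bears C5 and C9. In partner A, C1 is doubly bonded to N3 inside a six-membered ring, N3 bears the formal positive charge, and O8 on N3 bears the formal negative charge. In partner B, C9 and C5 are joined by the double bond, C9 carries a methyl group, and C5 carries the trifluoromethoxy group through its oxygen atom. The two substituents stand cis on the double bond. Two bonds form, C1-C9 and O8-C5. C1-N3 drops to a single bond, and C9-C5 drops to a single bond. The product therefore holds a new five-membered ring of C1, C9, C5, O8 and N3, fused to the six-membered ring at C1-N3.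

The forecaster reasoned that the oxygen substituent on C5 would polarise the double bond. It thought the trifluoromethyl group would temper the donating power of that oxygen, and it judged the alkene to be only mildly electron rich. Because of that polarisation the forecaster expected the carbon-carbon bond to be further along than the carbon-oxygen bond at the transition state. The forecaster reasoned that the methyl group on C9 would nudge the carbon-carbon distance a little longer than for a terminal alkene. The forecaster still expected the carbon-oxygen distance to be the longer of the two. It judged the addition to be moderately exothermic and expected an early transition state. The forecaster reasoned that the free-energy barrier should include the loss of translational and rotational entropy. It argued that the fixed geometry of the ring in partner A and a mild donor should leave the barrier near the middle of the range it assumed for simple alkenes.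

The first thing to settle is the form of the path from the separated partners to the product. The path has a single stage. Its saddle point is the exo transition state, with the reacting atoms in a ring of five atoms.

The first question at that saddle point is the distance between the two carbon atoms that must bond. The optimised structure has C1-C9 at 2.16 Å at the transition state. The forecast of 2.20 Å for C1-C9 was 0.04 Å too long, which counts as a hit. The distance at the other end of the ring comes next, where the oxygen atom of partner A meets the alkene carbon that bears the trifluoromethoxy group. There the structure shows O8-C5 at 2.12 Å. The forecast of 2.30 Å for O8-C5 was 0.18 Å too long. Once the ring has closed, the same two bonds stand with C1-C9 at 1.54 Å at the product end of the path and O8-C5 at 1.38 Å.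

Distances alone leave open how much bonding has developed. The charges are IAO charges and the bond orders are of Wiberg's kind, in the IAO basis, at B3LYP-D3(BJ)/def2-SVP. On that scale the transition state has C1-C9 with a bond order of 0.39 at the transition state and O8-C5 with a bond order of 0.32. The bonds of the partners stand beside them, with C1-N3 with a bond order of 1.34, C9-C5 with a bond order of 1.47 and O8-N3 with a bond order of 1.20. Set against the whole path, C1-C9 has made 40% of its change in bond order, and O8-C5 has made 31% of its change in bond order. On average the two forming bonds stand at 35% of their change in bond order. The blind forecast that the transition state would be early holds: the transition state is early.

Next come the charges at the oxygen end of the new ring. The oxygen atom of partner A carries -0.55 e on O8 at the reactant end of the path, set against -0.46 e on O8 at the transition state. The alkene carbon that receives it carries 0.01 e on C5 at the reactant end of the path, set against 0.09 e on C5 at the transition state. As whole molecules, the two bear a net charge of 0.00 e on partner A at the transition state and a net charge of 0.00 e on partner B at the transition state.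

The remaining questions concern energy. The level is ωB97M-V/def2-TZVP//B3LYP-D3(BJ)/def2-SVP in the gas phase, the energies are given in free energy (low modes after Grimme, 1 M) and a barrier is counted from the separated molecules, unless something else is named. The cost of the saddle point divides into the distortion of each partner and their interaction. The 17.8 kcal/mol of electronic energy to distort partner A, the 10.2 kcal/mol of electronic energy to distort partner B and the electronic interaction energy of -18.2 kcal/mol between them add up to the barrier of 9.8 kcal/mol in electronic energy above the separated molecules at B3LYP-D3(BJ)/def2-SVP in the gas phase. Over the whole step, from the separated partners to the product, the calculation gives a reaction energy that comes to -24.3 kcal/mol in free energy (low modes after Grimme, 1 M) between the separate, relaxed molecules of the two sides at ωB97M-V/def2-TZVP//B3LYP-D3(BJ)/def2-SVP in the gas phase. The height of the saddle point in free energy is the last number to place, and the calculation arrives at a 28.1 kcal/mol barrier in free energy (low modes after Grimme, 1 M) above the separated molecules at ωB97M-V/def2-TZVP//B3LYP-D3(BJ)/def2-SVP in the gas phase. The blind forecast of 23.0 kcal/mol for the barrier in free energy (low modes after Grimme, 1 M) above the separated molecules at ωB97M-V/def2-TZVP//B3LYP-D3(BJ)/def2-SVP in the gas phase was 5.1 kcal/mol too low.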